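What changes in `[H]/N=C/[C:9](N)([C-:1]=[NH2+:2])[C:5](C)=O>>[H]/N=C/[C:9](N)=[C:1](\[C:5](C)=O)[NH2:2]`, and what barrier does the calculation give for that change?

C1-C5 has to be made and C5-C9 has to be broken. The class of this step gathers steps that start from one molecule, drawn from a public data set and recomputed alike, in each of which, as here, a carbon-carbon bond forms, a carbon-carbon bond breaks, a carbon-carbon single bond becomes a double bond and a carbon-nitrogen double bond becomes a single bond. The class takes in which changing bonds share an atom and leaves out all else in a structure; in size the members go up to 10 non-hydrogen atoms.

Start with the reactant, a single open-chain molecule. At its centre stands C9, a carbon with four substituents and no hydrogen: an amino group, an imine group attached through its carbon, the carbon C5 and the carbon C1. C5 is the carbonyl carbon of an acetyl group, and it carries its oxygen and its methyl group besides the bond to C9. C1 has two neighbours, C9 and N2, bears no hydrogen and has the formal negative charge. N2 is double-bonded to C1, bears two hydrogens and has the formal positive charge. The two charges stand on adjacent atoms, and the molecule as a whole is neutral. At the saddle point C1, C5 and C9 form a three-membered ring, with N2 outside it. The product carries no formal charge: C1-C5 is its new bond, C1-C9 rises to a double bond, C1-N2 drops to a single bond, and C1 now bears the acetyl group and an amino group made of N2.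

Geometries from B3LYP-D3(BJ)/def2-SVP; on them electronic energies in the gas phase, barriers from the minimum at the reactant end of the path. The barrier of this step: 15.6 kcal/mol at B3LYP-D3(BJ)/def2-SVP; 19.1 kcal/mol at ωB97M-V/def2-TZVP; the move, +3.5 kcal/mol. The class's own record, 137 steps computed alike: a median move of +3.5 kcal/mol, eight of ten from +1.8 kcal/mol to +5.4 kcal/mol: this step lies inside that span. Add the class's median to a barrier at B3LYP-D3(BJ)/def2-SVP: in eight of ten or more of these steps the sum lay within 1.9 kcal/mol of the barrier at ωB97M-V/def2-TZVP; on a next step of the class allow for as much. For this step the sum of 15.6 kcal/mol and the median is 19.1 kcal/mol; the barrier at ωB97M-V/def2-TZVP is 19.1 kcal/mol, 0.0 kcal/mol away, within the allowance; without the median the distance is 3.5 kcal/mol. This step is itself among the 137 steps counted.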